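How far does the barrier of this step depend on the way it is calculated, and what should I allow for on a next step of its kind?

Let us read the drawing first: `C=[C:2]([N:9]=[C:7](O)O)[NH2:5]>>C=[C:2]=[N:9][C:7](O)(O)[NH2:5]`. In the reactant `C=[C:2]([NH2:5])[N:9]=[C:7](O)O`, C2 carries an amino group, N5, and a methylene end, and a single bond joins it to N9; N9 bears no hydrogen and is double-bonded to C7, and C7 bears two hydroxy groups. A carbon-nitrogen bond forms, a carbon-nitrogen bond breaks, a carbon-nitrogen single bond becomes a double bond and a carbon-nitrogen double bond becomes a single bond: this pattern the step shares with the other members of its class, steps that start from one molecule, all from a public data set, all recomputed alike. The class takes in which changing bonds share an atom and leaves out all else in a structure; in size the members go up to 10 non-hydrogen atoms.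

Now the step itself. C2-N5 breaks and C7-N5 forms, which carries the amino group from C2 to C7, across N9. C7-N9 drops to a single bond and C2-N9 rises to a double bond. At the saddle point the reacting atoms C2, N9, C7 and N5 form a ring of four atoms. The product is `C=[C:2]=[N:9][C:7]([NH2:5])(O)O`: C7 now bears N5, N9 and two hydroxy groups, all on single bonds, and C2 bears two double bonds, one to the methylene carbon and one to N9.

Counted from the minimum at the reactant end of the path: electronic energies, gas phase, geometries from B3LYP-D3(BJ)/def2-SVP throughout. At M06-2X/def2-TZVP this step's barrier is 58.6 kcal/mol, at ωB97M-V/def2-TZVP 56.6 kcal/mol: a move by -2.0 kcal/mol. The 116 steps of its class computed alike show -1.6 kcal/mol in the median for that change, eight of ten between -2.4 kcal/mol and -0.6 kcal/mol: this step lies inside that span. For a next step of this class computed alike, add the class's median to its barrier at M06-2X/def2-TZVP and allow 1.0 kcal/mol either way for the barrier at ωB97M-V/def2-TZVP: eight of ten or more of the counted steps lay inside. With nothing added this step's barriers at M06-2X/def2-TZVP and at ωB97M-V/def2-TZVP lie 2.0 kcal/mol apart; adding the median gives 57.0 kcal/mol and leaves 0.4 kcal/mol: within the allowance. The 116 steps counted include this step.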